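Question: In `C[C:9](=O)[OH:4].N[C:8](N)=[N:2]O>>C[C:9](=O)[N:2](O)[C:8](N)(N)[OH:4]`, has the new bond from the acid's carbonyl carbon to the oxime-type nitrogen of the hydroxyguanidine come furthest at the transition state, among the bonds that form or break?

Answer: An acetic acid molecule meets a hydroxyguanidine, whose central carbon bears two amino groups and a double bond to a hydroxylated nitrogen. C9-N2 forms, O4-C8 forms and C9-O4 breaks, and the reacting atoms close a ring of four atoms at the transition state. As for the names, partner A is `C[C:9](=O)[OH:4]`, which bears O4 and C9, and partner B is `N[C:8](N)=[N:2]O`, which bears N2 and C8. In the calculation the reactant end of the path is one complex in which the two partners lie side by side.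

The Wiberg bond orders (IAO basis, at B3LYP-D3(BJ)/def2-SVP) of the bonds that change, each at the reactant end of the path, at the transition state and at the product end: C9-N2 0.00, 0.83, 1.19; O4-C8 0.00, 0.36, 0.95; C9-O4 1.16, 0.41, 0.01; C8-N2 1.71, 1.06, 0.87. For the acyl carbon's link to nitrogen and the hydroxyl oxygen's link to the guanidine carbon, of the bonds that form or break, C9-N2, which forms, has come furthest at the transition state, 70% of its change in bond order, and O4-C8, which forms, least, 38%.

The IAO charges on the labelled atoms, at B3LYP-D3(BJ)/def2-SVP, in e, again at the reactant end of the path, the transition state and the product end: C9 0.54, 0.47, 0.41; O4 -0.48, -0.66, -0.55; C8 0.33, 0.46, 0.50; N2 -0.22, -0.13, -0.07. O4 is the hydroxyl oxygen of the acid, which ends on the carbon between the two amino groups, and of the three places it is at the transition state that O4 is most negative: by 0.18 e against the reactant end of the path, by 0.11 e against the product end. C8 is that central carbon, drawn with a double bond to N2 on the left and with four single bonds on the right; among the labelled atoms C8 has become more positive by 0.13 e on the way to the transition state, more than any other. Across the four-membered ring of reacting atoms, partner B as a whole bears a net charge of +0.35 e at the transition state: it has given up that much negative charge to the other partner.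

The Wiberg orders of an atom's own changing bonds, summed at the reactant end of the path, then at the transition state, then at the product end: O4 (O4-C8 and C9-O4): 1.16, 0.77, 0.96, with its lowest value at the transition state; C8 (O4-C8 and C8-N2): 1.71, 1.42, 1.82, with its lowest value at the transition state. Where a labelled atom with two or more changing bonds is more negative at the transition state than at either end of the path, the sum of these bonds' orders is lowest at the transition state, by 0.10 or more against both ends, in 95 of every 100 such atoms in the steps computed for this set as this one was, neither lowest nor highest by that much in 5, and highest in 0; O4 belongs to the 95 with the lowest sum at the transition state.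

For this transfer of the acetyl group to nitrogen and of the hydroxyl group to carbon the computation yields a barrier in electronic energy above the separated molecules at ωB97M-V/def2-TZVP//B3LYP-D3(BJ)/def2-SVP in the gas phase that comes to 38.5 kcal/mol.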